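Which groups sit at the reacting atoms of `C[N:1]=[C:3]=[N:10]c1ccc(Cl)cc1.C[C:6](=[O:8])[OH:4]>>C/[N:1]=[C:3](/[NH:10]c1ccc(Cl)cc1)[O:8][C:6](C)=[O:4]`? On the left stands the carbodiimide, with C3 at its centre and N1 and N10 as its two nitrogens. N1 bears a methyl group, and N10 bears a para-chlorophenyl group, so the two nitrogens differ as drawn. Beside it stands the carboxylic acid: C6 bears a methyl group, O8 is its carbonyl oxygen, and O4 is its hydroxyl oxygen, with H4 on it.

As drawn, from left to right, this step is an addition of a carboxylic acid to a carbodiimide over a ring of six, giving the O-acylisourea.

What stands on the right? One molecule, the O-acylisourea, which holds every atom of the two on the left; nothing is split off.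

Which bonds are new there? Two bonds form. C3-O8 is a new bond, and it ties the acid's former carbonyl oxygen to the centre of the former carbodiimide. N10-H4 is the other new bond, and it places H4 on the nitrogen with the para-chlorophenyl group.

Which bond is gone? O4-H4 breaks, and O4 holds no hydrogen on the right.

What becomes of the drawn double bonds? N10-C3 drops to a single bond, and O8-C6 drops to a single bond. C6-O4 rises to a double bond. The carbonyl oxygen of the acyl group on the right is O4, where on the left it was O8.

Where do formal charges stand? Each atom is drawn neutral on both sides.

Each reaction energy is the difference between the separate, relaxed molecules of the two sides: what the product side has, less what the reactant side has; in this class two molecules become one; a single level serves throughout, B3LYP-D3(BJ)/def2-SVP in the gas phase, for geometries and harmonic frequencies too.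

The electronic reaction energy of this step, -19.6 kcal/mol, becomes -17.0 kcal/mol with zero-point energy: the correction amounts to +2.6 kcal/mol.

Zero-point energy is what vibrations hold even at absolute zero, and the correction is its change from the reactant side to the product side; one molecule made from two has more vibrations than the two had together.

For the 30,156 computed steps of whatever class in which two molecules become one, the largest with 28 non-hydrogen atoms, the corrections have their median at +4.5 kcal/mol; +3.4 kcal/mol to +5.6 kcal/mol holds four in five; so the rule by the count of molecules reads, for a step of no known class: its electronic reaction energy plus 4.5 kcal/mol, with 1.1 kcal/mol as the margin. That margin comes from the classes counted, most of them cycloadditions, and holds less often outside them.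

Taken by itself, this class has 71 counted steps with a median correction of +2.7 kcal/mol, and +2.5 kcal/mol to +3.0 kcal/mol holds four in five; the step told here stands inside that range.

Knowing the class sharpens the estimate: add 2.7 kcal/mol to the electronic reaction energy of a further step to reach the one with zero-point energy, margin 0.3 kcal/mol, and at least four in five of the counted corrections lie that near the median; the margins told here describe the correction's spread, not the reaction energy's accuracy.

For this step the count of molecules alone leads to -15.1 kcal/mol, the calculation to -17.0 kcal/mol: a gap of 1.9 kcal/mol, outside the count's margin of 1.1 kcal/mol.

By the class's rule the estimate is -19.6 kcal/mol plus 2.7 kcal/mol, or -16.9 kcal/mol: a gap of 0.1 kcal/mol to the computed -17.0 kcal/mol, inside that rule's margin of 0.3 kcal/mol; here the class's rule comes nearer.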